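`O=[C:6]=[CH:8]Br.C1[CH:5]=[CH:4]1`

The bonds at stake, C8-C4, C6-C5, C8-C6 and C5-C4, are named by the atom labels of the reaction `O=[C:6]=[CH:8]Br.C1[CH:5]=[CH:4]1>>O=[C:6]1[C@H:8](Br)[C@H:4]2C[C@@H:5]12`. The step drawn here, read from left to right, is a [2+2] cycloaddition of a ketene with an alkene to a cyclobutanone. One partner is bromoketene, `O=[C:6]=[CH:8]Br`, in which C6 carries a double bond to oxygen and a second double bond to C8. C6 bears nothing beyond these two double bonds, and C8 carries one bromine atom and one hydrogen atom. The other partner is cyclopropene, `C1[CH:5]=[CH:4]1`, a three-membered ring of C4, C5 and one unlabelled methylene carbon. C4 and C5 are joined by the double bond of the ring, and each carries one hydrogen atom. Neither of these two carbons bears any further substituent, and the labels alone tell them apart as drawn. Two bonds form, and both join the partners. C8-C4 is the new bond between the bromine-bearing carbon of the ketene and one alkene carbon. C6-C5 is the new bond between the central carbon of the ketene and the other alkene carbon. C8-C6 drops to a single bond, and C5-C4 drops to a single bond. The carbon-oxygen double bond at C6 remains as drawn, and the methylene carbon is part of none of these changes. New in the product, `O=[C:6]1[C@H:8](Br)[C@H:4]2C[C@@H:5]12`, is a four-membered ring of C6, C8, C4 and C5, fused to the three-membered ring along C4-C5. In it C6 is the carbonyl carbon of the ring, and C8, C4 and C5 are stereocentres, each drawn with a defined configuration and each bearing one hydrogen atom, with the bromine atom on C8. Counted from the separated molecules; in this class two molecules meet at the saddle point; all at B3LYP-D3(BJ)/def2-SVP in the gas phase, the geometries and harmonic frequencies too. Added here is the change in zero-point energy, the energy that a molecule's vibrations keep even at absolute zero. A correction of +1.3 kcal/mol leads from 10.5 kcal/mol in electronic energy to 11.8 kcal/mol with zero-point energy. In the 86 reactions counted for this class the median correction is +1.4 kcal/mol, four in five from +0.9 kcal/mol to +1.9 kcal/mol. Adding 1.4 kcal/mol to the electronic barrier of each of these reactions gave the one with zero-point energy to within 0.5 kcal/mol in at least four cases in five: the margin to keep. 10.5 kcal/mol plus 1.4 kcal/mol makes 11.9 kcal/mol; computed: 11.8 kcal/mol; the gap, 0.1 kcal/mol, lies inside the margin.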